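In `N/[C:9](N[CH:6]=[O:1])=[CH:3]\O>>N[C:9]12N[C@@H:6]1[O:1][C@@H:3]2O`, C9-C6 and C3-O1 have to be made, while C9-C3 and C6-O1, both double bonds as drawn, each drops to a single bond. The steps of one class all share one pattern of changing bonds between the same elements; in this step a carbon-carbon bond forms, a carbon-oxygen bond forms, a carbon-carbon double bond becomes a single bond and a carbon-oxygen double bond becomes a single bond; the members are steps that start from one molecule, taken from a public data set and computed anew. Of a structure only the changing bonds, and which of them have an atom in common, decide on membership; 9 non-hydrogen atoms is the largest member's size.

What is the starting molecule? It is a single open chain that holds both double bonds of the step. C9 carries an amino group and the nitrogen of a formamide unit, and its double bond runs to C3. C3 carries a hydroxyl group and one hydrogen. C6 is the formyl carbon of that unit: it carries one hydrogen, the doubly bonded O1 and the same nitrogen.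

Which atoms meet? C9 and C6, the two carbons on that nitrogen, become bonded to each other. O1, so far bonded to C6 alone, becomes bonded to C3 as well.

What is new in the product? Two rings now stand fused at the C9-C6 bond: a three-membered ring of C9, the nitrogen and C6, and a four-membered ring of C9, C6, O1 and C3. C9 keeps its amino group and bears no hydrogen. O1 is the ring oxygen between C6 and C3, and C3 keeps its hydroxyl group. C6 and C3 are each drawn as stereocentres with one hydrogen.

Both barriers are electronic energies in the gas phase, counted from the minimum at the reactant end of the path, on geometries from B3LYP-D3(BJ)/def2-SVP.

From M06-2X/def2-TZVP to ωB97M-V/def2-TZVP this step's barrier goes from 85.1 kcal/mol to 83.0 kcal/mol: by -2.1 kcal/mol. Its class, 118 steps computed alike, has a median of -1.8 kcal/mol for that change, with eight of ten from -2.7 kcal/mol to -0.7 kcal/mol: this step lies inside that span. What carries over to a next step computed alike is the barrier at M06-2X/def2-TZVP plus the class's median, with an allowance of 1.1 kcal/mol, as an estimate of the barrier at ωB97M-V/def2-TZVP: it held in eight of ten or more of these steps. Taken as it is, this step's barrier at M06-2X/def2-TZVP misses the one at ωB97M-V/def2-TZVP by 2.1 kcal/mol; adding the median gives 83.3 kcal/mol and leaves 0.3 kcal/mol: within the allowance. This step is itself among the 118 steps counted.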